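`C[BH-:5](C)[N+:4](C1CCC1)=[CH2:9]>>C[B:5](C)[N:4](C1CCC1)[CH3:9]`

`C[BH-:5](C)[N+:4](c1cccc(Cl)c1)=[CH2:9]>>C[B:5](C)[N:4](c1cccc(Cl)c1)[CH3:9]`

Read from left to right, both reactions drawn here are of one class: each is a hydride shift from boron to carbon in the Lewis adduct of a borane and an imine.

Both the cyclobutyl member and the 3-chlorophenyl member carry the same reacting core. Boron B5 holds two methyl groups and the hydrogen H5, and it is bonded to nitrogen N4, which is joined by a double bond to the methylene carbon C9. As drawn, B5 carries the negative formal charge and N4 the positive one. In both reactions the H5-C9 bond forms, the B5-H5 bond breaks, and C9-N4 drops to a single bond. A single line joins B5 and N4 on both sides of the drawing. The one group that is changed sits directly on N4, the atom bonded to both B5 and C9, the two atoms between which H5 passes. In the cyclobutyl member, N4 bears a four-membered carbon ring, attached through one ring carbon. In the 3-chlorophenyl member, N4 bears a benzene ring with a chlorine at the meta position relative to N4. Neither ring has a bond that forms or breaks. Each product is neutral: B5 has three bonds, to its two methyl groups and to N4, and C9 is now a methyl group on N4, with the former H5 as one of its three hydrogens.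

The energies at both levels rest on the geometries optimised at B3LYP-D3(BJ)/def2-SVP; the barriers are given in electronic energy, in the gas phase; either member's barrier starts from the reactant at its lowest located minimum; gaps of 1.0 kcal/mol or less are left uncalled.

At B3LYP-D3(BJ)/def2-SVP the barrier is 27.5 kcal/mol for the cyclobutyl member and 24.6 kcal/mol for the 3-chlorophenyl member; the 3-chlorophenyl member's is the lower by 2.9 kcal/mol.

The barriers at ωB97M-V/def2-TZVP are 27.0 kcal/mol for the cyclobutyl member and 24.9 kcal/mol for the 3-chlorophenyl member: the 3-chlorophenyl member has the lower barrier, by 2.1 kcal/mol.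

From B3LYP-D3(BJ)/def2-SVP to ωB97M-V/def2-TZVP the cyclobutyl member's barrier moves by -0.5 kcal/mol and the 3-chlorophenyl member's by +0.3 kcal/mol; taken as the 3-chlorophenyl member's barrier less the cyclobutyl member's, the gap is -2.9 kcal/mol at B3LYP-D3(BJ)/def2-SVP and -2.1 kcal/mol at ωB97M-V/def2-TZVP, a move of 0.8 kcal/mol.

Taking the counted pairs of the class together, 130 pairs of 95 reactions, by size, the median move is 0.7 kcal/mol for a barrier and 0.8 kcal/mol for a gap, and eight gaps of ten move by 1.5 kcal/mol or less; among the 83 pairs with a called gap at B3LYP-D3(BJ)/def2-SVP the order is the same at ωB97M-V/def2-TZVP for 69, the other way round for none and too close to call for 14; this pair is among those counted.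

For a further pair of this class, take the gap at B3LYP-D3(BJ)/def2-SVP as the estimate of the gap at ωB97M-V/def2-TZVP, usually to within 1.5 kcal/mol; a barrier by itself moves by 0.7 kcal/mol in the median, no further than a gap (0.8 kcal/mol); these numbers are on the change of level alone, not on how true either level is.

The gap of this pair moves by 0.8 kcal/mol, which lies within the 1.5 kcal/mol that covers eight cases of ten; the pair's order holds: the 3-chlorophenyl member has the lower barrier at B3LYP-D3(BJ)/def2-SVP and at ωB97M-V/def2-TZVP.

How often such an estimate holds was counted on some computed cases of the class; for further cases it may hold less often.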